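`N#CCC[N+:2]([B-:3](F)(F)[CH2:6][CH:9]=[CH2:1])=[CH2:5]`

Take the ring of six reacting atoms at the saddle point: C5, N2, B3, C6, C9 and C1, in that order around it. You can read them off the reaction as drawn: `N#CCC[N+:2]([B-:3](F)(F)[CH2:6][CH:9]=[CH2:1])=[CH2:5]>>N#CCC[N:2]([B:3](F)F)[CH2:5][CH2:1][CH:9]=[CH2:6]`. As drawn, from left to right, this step is a transfer of the allyl group from boron to the imine carbon within the adduct of an allylborane with an imine, over a ring of six, giving an aminoborane. What is the reactant? It is a single molecule with a formal plus charge on N2 and a formal minus charge on B3, and these two atoms are bonded to each other. N2 carries a double bond to C5, a methylene end, and a cyanoethyl chain. B3 carries two fluorines and the allyl group, attached through C6; in that group C9 is doubly bonded to C1, the second methylene end. Which bonds change? C1-C5 forms and C6-B3 breaks. C9-C6 rises to a double bond, C1-C9 drops to a single bond, and N2-C5 drops to a single bond. What is new in the product? The formal charges are gone. C5 and C1 are now a pair of linked methylene groups on N2, and C6 is the methylene end of the C9-C6 double bond. B3 has three neighbours: N2 and the two fluorines. Both barriers start from the reactant at its lowest located minimum; B3LYP-D3(BJ)/def2-SVP is the level of geometries, harmonic frequencies and energies alike; the gas is ideal, 1 atm, 298.15 K; in this class one molecule passes through the saddle point. A Gibbs free energy of activation adds to the electronic barrier the changes in zero-point energy, thermal enthalpy and, times minus the temperature, entropy. A correction of +1.4 kcal/mol leads from this step's barrier of 4.9 kcal/mol in electronic energy to 6.3 kcal/mol in free energy. A lone molecule gives up neither its translation nor much of its rotation on the way up, so the entropy term stays small: +1.8 kcal/mol. In the 192 steps counted for this class the median correction is +1.6 kcal/mol, four in five from +1.0 kcal/mol to +2.4 kcal/mol; this step's correction lies inside that range. Expect a further step's barrier in free energy to be its electronic barrier plus 1.6 kcal/mol, with a margin of 0.8 kcal/mol, as in at least four of five counted steps of the class. Here: 4.9 kcal/mol plus 1.6 kcal/mol makes 6.5 kcal/mol, against 6.3 kcal/mol computed: 0.2 kcal/mol apart, inside the margin.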